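`C[C:4](=[CH2:6])[CH-:9][N+:1](c1ccc([N+](=O)[O-])cc1)=[CH2:5]>>C[C:4]1=[CH:9][N:1](c2ccc([N+](=O)[O-])cc2)[CH2:5][CH2:6]1`

`COc1ccc([N+:1]([CH-:9][C:4](C)=[CH2:6])=[CH2:5])cc1>>COc1ccc([N:1]2[CH:9]=[C:4](C)[CH2:6][CH2:5]2)cc1`

Read from left to right, both reactions drawn here are of one class: each is a 1,5-electrocyclisation of a C-vinyl azomethine ylide.

One group separates these two substrates: the 4-nitrophenyl member carries a 4-nitrophenyl group on N1, and the 4-methoxyphenyl member carries a 4-methoxyphenyl group in that place. Each aryl ring is bound to N1 through one ring carbon, and the nitro or methoxy group stands on the ring carbon opposite it. Everything else in the two drawings is identical. In both starting materials, N1 bears the positive charge and is double-bonded to the methylene carbon C5. Its neighbour C9 bears the negative charge and one hydrogen. C9 is bonded to C4, which holds a methyl group and a double bond to the methylene carbon C6. The reacting part is a chain of five atoms, C5, N1, C9, C4 and C6, with a methylene carbon at either end.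

Ring closure joins those two ends: C5-C6 forms, the one new bond in each reaction. No bond breaks as drawn. N1-C5 drops to a single bond, C4-C6 drops to a single bond, and C9-C4 rises to a double bond. The formal charges on N1 and C9 are gone in the drawn products. The aryl group sits directly on N1, and N1 is next to C5, an end of the new bond. The nitro or methoxy group stands further off, across the aryl ring. Each product is a five-membered ring of N1, C5, C6, C4 and C9, with the aryl group on N1 and the methyl group on C4.

A barrier means, for both members, the height above the reactant at its lowest located minimum; no lower barrier is named where the two lie within 1.0 kcal/mol; the energies at both levels rest on the geometries optimised at B3LYP-D3(BJ)/def2-SVP; every barrier below is an electronic energy in the gas phase.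

At B3LYP/def2-SVP, the 4-nitrophenyl member has a barrier of 7.7 kcal/mol and the 4-methoxyphenyl member one of 9.0 kcal/mol; between the two lies a gap of 1.3 kcal/mol, the 4-nitrophenyl member being the lower.

At B3LYP-D3(BJ)/def2-SVP the barrier is 7.2 kcal/mol for the 4-nitrophenyl member and 8.4 kcal/mol for the 4-methoxyphenyl member; the gap is 1.2 kcal/mol, and the lower barrier is the 4-nitrophenyl member's.

From B3LYP/def2-SVP to B3LYP-D3(BJ)/def2-SVP the 4-nitrophenyl member's barrier moves by -0.5 kcal/mol and the 4-methoxyphenyl member's by -0.6 kcal/mol; the 4-methoxyphenyl member's barrier less the 4-nitrophenyl member's makes a gap of +1.3 kcal/mol before the change and of +1.2 kcal/mol after, a move of 0.1 kcal/mol.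

For the 123 pairs counted in this class, which 79 reactions make up, barriers move by 0.2 kcal/mol in the median, gaps by 0.1 kcal/mol, each taken without its sign; in eight of ten pairs the gap moves by 0.6 kcal/mol at most; where the gap is called at B3LYP/def2-SVP, in 65 pairs, the order holds at B3LYP-D3(BJ)/def2-SVP in 59, turns in none and is too close to call in 6; this pair is among those counted.

When a further pair of the class is taken up, the gap at B3LYP/def2-SVP stands for the gap at B3LYP-D3(BJ)/def2-SVP, give or take 0.6 kcal/mol in eight cases of ten; a single barrier is another matter: its median move, 0.2 kcal/mol, is at least twice the gap's, 0.1 kcal/mol; none of these numbers says how accurate either level is.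

Here the gap moves by 0.1 kcal/mol and so lies within the 0.6 kcal/mol that eight of ten keep; the order of the two holds, with the 4-nitrophenyl member the lower at B3LYP/def2-SVP as at B3LYP-D3(BJ)/def2-SVP.

How often such an estimate holds was counted on some computed cases of the class; for further cases it may hold less often.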